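What barrier does this step have in each of the two calculations, where does it stand among steps of its class, and what do I allow for on a next step of that class?

Let us begin with the groups at the reacting atoms in the reaction as drawn: `CC(C)(c1ccc(Cl)cc1)[C:6]#[CH:2].C[S:4][OH:1]>>CC(C)(c1ccc(Cl)cc1)/[CH:6]=[CH:2]/[S@:4](C)=[O:1]`. In the alkyne, C2 is the terminal carbon and carries one hydrogen. C6, its neighbour across the triple bond, carries a quaternary carbon, and that carbon holds two methyl groups and a para-chlorophenyl group. In the sulfenic acid, S4 carries a methyl group and O1, and O1 carries H1. As drawn, from left to right, this step is a syn addition of a sulfenic acid to an alkyne over five centres, giving the vinyl sulfoxide.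

Now take the bonds one at a time. The O1-H1 bond breaks, and H1 goes to the internal alkyne carbon, where the C6-H1 bond forms. The sulfur goes to the terminal alkyne carbon, where the C2-S4 bond forms. C6-C2, a triple bond in the alkyne, is drawn as a double bond in the product. The sulfur-oxygen bond, single in the acid, is drawn double in the product, and the oxygen now bears no hydrogen. What is new in the product is this: C2 bears sulfur, C6 bears a new hydrogen, the sulfur and the quaternary carbon are drawn on opposite sides of the double bond, and S4 is drawn with one defined configuration.

Both barriers are electronic energies in the gas phase, counted from the separated molecules, on geometries from B3LYP-D3(BJ)/def2-SVP. 15.6 kcal/mol at B3LYP/def2-SVP, 9.0 kcal/mol at B3LYP-D3(BJ)/def2-SVP: this step's barrier moves by -6.6 kcal/mol between the two. For that change the class's median is -6.4 kcal/mol over 338 steps computed alike; eight of ten lie between -9.1 kcal/mol and -5.1 kcal/mol; this step lies inside that span. The barrier at B3LYP-D3(BJ)/def2-SVP of a next step computed alike is estimated by its barrier at B3LYP/def2-SVP with the class's median added, give or take 2.7 kcal/mol: eight of ten or more of the steps counted came within the allowance. If nothing is added, this step's barrier at B3LYP/def2-SVP is 6.6 kcal/mol off the one at B3LYP-D3(BJ)/def2-SVP; counting the median in, the sum is 9.2 kcal/mol, the distance 0.2 kcal/mol: within the allowance. This step belongs to the 338 steps counted.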